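Start with what sits on the reacting atoms, as you can read it from the drawing: `[F:4][C:9][F:7].CC(C)(c1ccc(F)cc1)[C:2]#[CH:3]>>CC(C)(c1ccc(F)cc1)[C:2]1=[CH:3][C@:9]1([F:4])[F:7]`. The step drawn here, read from left to right, is an addition of a singlet carbene to an alkyne (a cyclopropene forms).

What do you have on the left? Two molecules. The first, `[F:4][C:9][F:7]`, is a lone carbon, C9, with the two fluorine atoms F4 and F7 on it and no other substituent. The second, `[CH:3]#[C:2]C(C)(C)c1ccc(F)cc1`, is an alkyne whose triple bond runs between C2 and C3. What sits on those two carbons? C3 carries one hydrogen and marks the end of the chain. C2 carries a carbon with three substituents of its own: two methyl groups and a benzene ring, and that ring bears a fluorine para to the point of attachment. Look for formal charges and you find none on either side of the drawing.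

And on the right? One molecule, `CC(C)([C:2]1=[CH:3][C:9]1([F:4])[F:7])c1ccc(F)cc1`, which holds every atom of the two on the left. Which bonds are new? C9-C3 forms and C9-C2 forms, two new bonds from one carbon to the two alkyne carbons. You can count it at C9: two bonds on the left, four on the right. These two bonds close a three-membered ring of C2, C3 and C9. Which bonds are gone? None: the drawing separates no pair of bonded atoms. What you see instead is the line between the alkyne carbons: C3-C2 is triple on the left and double on the right, where it stands inside the ring.

By reaction energy is meant the difference between the separate, relaxed molecules of the two sides; all energies are electronic energies in the gas phase; only the level of the energy changes: the geometries are those of B3LYP-D3(BJ)/def2-SVP. This step's reaction energy reads -54.3 kcal/mol at M06-2X/def2-TZVP and -50.9 kcal/mol at ωB97M-V/def2-TZVP: the reaction energy shifts by +3.4 kcal/mol. Within the class, over 239 counted steps, the shift has a median of +2.7 kcal/mol, eight of ten from +1.9 kcal/mol to +3.4 kcal/mol; among those counted, this step lies at the upper end of that span. For a further step in this class, the reaction energy at ωB97M-V/def2-TZVP is estimated as the one at M06-2X/def2-TZVP plus 2.7 kcal/mol, give or take 0.8 kcal/mol, that span's farthest reach from its median; the margin tells how well the one level can stand in for the other in this class, not how accurate either is. Worked on this step, -54.3 kcal/mol plus 2.7 kcal/mol makes -51.6 kcal/mol; the value computed at ωB97M-V/def2-TZVP is -50.9 kcal/mol; the difference, 0.7 kcal/mol, is inside the margin.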